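Student: How close can somebody get to the barrier and the transition state of this ring opening from the drawing alone?

Tutor: Let us begin with what the forecaster could see, and what it could not see. It had the two structures, `CC1=NO[C:6]2=[C:3](N)[CH2:4][CH:9]12` and `Cc1no[c:6]([C:3](N)=[CH2:4])[cH:9]1`, the list of bonds that change, and the method that was going to be applied. It had no energy, no distance and no bond order from the calculation.

The drawing itself says a good deal. C6, C3, C4 and C9 make up a ring of four atoms, and this ring shares the C6-C9 edge with a ring of five atoms that holds the nitrogen and the oxygen. The amino group stands on C3, and C4 is a methylene carbon. In the step, C9-C4 breaks. C3-C4 rises to a double bond, C6-C3 drops to a single bond, and C6-C9 rises to a double bond. The product keeps the five-membered ring and carries an open aminovinyl group on C6.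

From here the forecaster reasoned toward a barrier. It reasoned that an opening of this kind is costly in a plain four-membered ring, because the breaking bond should have to twist and stretch before the pi electrons take over. The forecaster argued that the stabilization of the new heteroaromatic ring would be partly felt already at the transition state. The forecaster thought that the amino group on C3 would support a somewhat polarized transition state. The release of the fused bicycle was expected to help as well, so the forecaster expected a barrier below that of an unsubstituted ring. For the geometry, the forecaster reasoned that a step releasing so much energy should reach its transition state early, with the breaking bond expected to be only moderately stretched.

Now to the calculation, starting with the geometry. For the breaking bond it gives a C9-C4 distance of 1.57 Å at the reactant end of the path, and then a C9-C4 distance of 2.00 Å at the transition state. A word on terms: by bond order is meant the Wiberg bond order in the IAO basis, by charge the IAO charge, at B3LYP-D3(BJ)/def2-SVP. At the saddle point the calculation finds C9-C4 with a bond order of 0.64 at the transition state and C6-C9 with a bond order of 1.18. The other two ring bonds appear as C3-C4 with a bond order of 1.22 and C6-C3 with a bond order of 1.46. As a measure of progress, C9-C4 stands at 36% of its change in bond order. As for the course of the path, along the path the bonds change in one stage.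

Next the energies, and a convention for them: barriers are counted from the minimum at the reactant end of the path; unless something else is named they are given in electronic energy, in the gas phase, at ωB97M-V/def2-TZVP//B3LYP-D3(BJ)/def2-SVP. For the climb the calculation gives a barrier of 20.0 kcal/mol in electronic energy above the minimum at the reactant end of the path at ωB97M-V/def2-TZVP//B3LYP-D3(BJ)/def2-SVP in the gas phase. For the whole step it gives a reaction energy of -46.1 kcal/mol in electronic energy between the minima at the two ends of the path at ωB97M-V/def2-TZVP//B3LYP-D3(BJ)/def2-SVP in the gas phase.

That leaves the verdicts, item by item. On the barrier: the blind forecast of 21.0 kcal/mol for the barrier in electronic energy above the minimum at the reactant end of the path at ωB97M-V/def2-TZVP//B3LYP-D3(BJ)/def2-SVP in the gas phase came out 1.0 kcal/mol too high, which counts as a hit. On the position of the transition state: the blind forecast that the transition state would be early holds: this is an early transition state. On the length of the breaking bond: the blind forecast of 2.05 Å for C9-C4 at the transition state came out 0.05 Å too long, which counts as a hit.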